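How far does the barrier of this selenium step differ from one level of theory to another?

Let us start with the drawing, since everything else hangs on it: `C[Se@:1]([CH2:8][C:5](c1c(F)c(F)c(F)c(F)c1F)=[CH2:9])=[O:2]>>C[Se:1][O:2][CH2:9][C:5](c1c(F)c(F)c(F)c(F)c1F)=[CH2:8]`. Look at what sits on the reacting atoms. Se1 carries a methyl group, a doubly bonded oxygen O2 and the methylene carbon C8. C8 is joined to C5, and C5 bears the pentafluorophenyl ring and a double bond to the terminal methylene carbon C9. On the right of the arrow, the methyl group is still on Se1, which is joined to O2, and O2 is joined to C9. The ring stays on C5.

Reading across the arrow, C9-O2 forms and C8-Se1 breaks. C5-C8 rises to a double bond, C9-C5 drops to a single bond, and Se1-O2 drops to a single bond. The step drawn here, read from left to right, is a [2,3]-sigmatropic rearrangement of an allylic sulfoxide or selenoxide (the Mislow-Evans type). At the saddle point the reacting atoms form a ring of five atoms.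

The saddle point and the minima on both sides were optimised at B3LYP-D3(BJ)/def2-SVP, and every other level is a single point on those geometries. What does each level give for the height of this saddle point? And what does each give for the product against the reactant?

A word on counting: barriers are counted from the reactant at its lowest located minimum; unless something else is named they are given in electronic energy, in the gas phase, at B3LYP-D3(BJ)/def2-SVP. For the optimised path, the calculation finds a barrier of 10.3 kcal/mol at B3LYP-D3(BJ)/def2-SVP in the gas phase, in electronic energy, above the reactant at its lowest located minimum. Now the single points, one level at a time. The first of them brings a barrier of 11.9 kcal/mol at PBE0-D3(BJ)/def2-SVP//B3LYP-D3(BJ)/def2-SVP in the gas phase, in electronic energy, above the reactant at its lowest located minimum. The second brings a barrier of 15.7 kcal/mol at ωB97X-D/def2-SVP//B3LYP-D3(BJ)/def2-SVP in the gas phase, in electronic energy, above the reactant at its lowest located minimum. Then comes a barrier of 13.3 kcal/mol at M06-2X/6-31G(d)//B3LYP-D3(BJ)/def2-SVP in the gas phase, in electronic energy, above the reactant at its lowest located minimum. The fourth brings a barrier of 17.0 kcal/mol at M06-2X/def2-TZVP//B3LYP-D3(BJ)/def2-SVP in the gas phase, in electronic energy, above the reactant at its lowest located minimum. The fifth of them brings a barrier of 17.6 kcal/mol at ωB97M-V/def2-TZVP//B3LYP-D3(BJ)/def2-SVP in the gas phase, in electronic energy, above the reactant at its lowest located minimum.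

Now the far end of the path, where the product stands. The optimised minima have a -17.2 kcal/mol reaction energy at B3LYP-D3(BJ)/def2-SVP in the gas phase, in electronic energy, between the reactant and the product, each at its lowest located minimum. In the order used for the barriers, the first single point brings a -16.6 kcal/mol reaction energy at PBE0-D3(BJ)/def2-SVP//B3LYP-D3(BJ)/def2-SVP in the gas phase, in electronic energy, between the reactant and the product, each at its lowest located minimum. The second brings a -18.8 kcal/mol reaction energy at ωB97X-D/def2-SVP//B3LYP-D3(BJ)/def2-SVP in the gas phase, in electronic energy, between the reactant and the product, each at its lowest located minimum. Then comes a -22.3 kcal/mol reaction energy at M06-2X/6-31G(d)//B3LYP-D3(BJ)/def2-SVP in the gas phase, in electronic energy, between the reactant and the product, each at its lowest located minimum. The fourth brings a -14.7 kcal/mol reaction energy at M06-2X/def2-TZVP//B3LYP-D3(BJ)/def2-SVP in the gas phase, in electronic energy, between the reactant and the product, each at its lowest located minimum. The fifth brings a -13.4 kcal/mol reaction energy at ωB97M-V/def2-TZVP//B3LYP-D3(BJ)/def2-SVP in the gas phase, in electronic energy, between the reactant and the product, each at its lowest located minimum.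

What remains is the size of each shift in the barrier, taken against the level of the geometry and in the same order. Starting with the first single point, in electronic energy in the gas phase, the change from B3LYP-D3(BJ)/def2-SVP to PBE0-D3(BJ)/def2-SVP//B3LYP-D3(BJ)/def2-SVP raises the barrier, counted from the reactant at its lowest located minimum, by 1.6 kcal/mol. Turning to the second, in electronic energy in the gas phase, the change from B3LYP-D3(BJ)/def2-SVP to ωB97X-D/def2-SVP//B3LYP-D3(BJ)/def2-SVP raises the barrier, counted from the reactant at its lowest located minimum, by 5.4 kcal/mol. For the third, in electronic energy in the gas phase, the change from B3LYP-D3(BJ)/def2-SVP to M06-2X/6-31G(d)//B3LYP-D3(BJ)/def2-SVP raises the barrier, counted from the reactant at its lowest located minimum, by 3.0 kcal/mol. For the fourth, in electronic energy in the gas phase, the change from B3LYP-D3(BJ)/def2-SVP to M06-2X/def2-TZVP//B3LYP-D3(BJ)/def2-SVP raises the barrier, counted from the reactant at its lowest located minimum, by 6.7 kcal/mol. And for the fifth, in electronic energy in the gas phase, the change from B3LYP-D3(BJ)/def2-SVP to ωB97M-V/def2-TZVP//B3LYP-D3(BJ)/def2-SVP raises the barrier, counted from the reactant at its lowest located minimum, by 7.3 kcal/mol.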